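`N[C:7](O[N:5]=[CH2:9])=[O:4]`

Let us start with the ring in which the bonds change: C7, N5, C9 and O4, four atoms in a closed loop at the saddle point. We draw the reactant, `N[C:7](O[N:5]=[CH2:9])=[O:4]`, on the left of the board. C7 is the carbonyl carbon; it carries an amino group, the double bond to O4, and an oxygen that links it to N5. N5 in turn is doubly bonded to the methylene carbon C9.

Now the product, `N[C:7]12O[N:5]1[CH2:9][O:4]2`, on the right. C7-N5 forms, and C9-O4 forms. C7-O4 drops to a single bond, and C9-N5 drops to a single bond. So two double bonds lie side by side and exchange partners, and the product is a bicycle. C7, N5 and the linking oxygen make a three-membered ring as drawn, and it shares the C7-N5 edge with a second small ring through C9 and O4.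

We located the saddle point and the minima on both sides at B3LYP-D3(BJ)/def2-SVP; every other level is a single point on those structures. Two things are open. How high is the climb to such a saddle point? And how much does the answer depend on the level we quote?

Before any energy goes on the board, the convention: what follows is electronic energy at B3LYP-D3(BJ)/def2-SVP in the gas phase wherever nothing else is named, with each barrier counted from the minimum at the reactant end of the path.

We take the shifts before the absolute values, beginning with the level nearest in name to the geometry's own. Set against B3LYP-D3(BJ)/def2-SVP, B3LYP/def2-SVP//B3LYP-D3(BJ)/def2-SVP moves the barrier, counted from the minimum at the reactant end of the path, by 0.3 kcal/mol, which counts as about the same, both in electronic energy in the gas phase. Next comes the level with the other name and the other basis set. Set against B3LYP-D3(BJ)/def2-SVP, ωB97M-V/def2-TZVP//B3LYP-D3(BJ)/def2-SVP lowers the barrier, counted from the minimum at the reactant end of the path, by 4.4 kcal/mol, both in electronic energy in the gas phase.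

Then the barriers themselves, in that order of levels. At the geometry's own level we write down a barrier in electronic energy above the minimum at the reactant end of the path at B3LYP-D3(BJ)/def2-SVP in the gas phase that comes to 55.8 kcal/mol. Beneath it goes a barrier in electronic energy above the minimum at the reactant end of the path at B3LYP/def2-SVP//B3LYP-D3(BJ)/def2-SVP in the gas phase that comes to 55.5 kcal/mol. The third line of the column is a barrier in electronic energy above the minimum at the reactant end of the path at ωB97M-V/def2-TZVP//B3LYP-D3(BJ)/def2-SVP in the gas phase that comes to 51.4 kcal/mol.

What about the product end of the path? The optimised minima give a reaction energy of 46.5 kcal/mol in electronic energy between the minima at the two ends of the path at B3LYP-D3(BJ)/def2-SVP in the gas phase. The second entry is a reaction energy of 46.3 kcal/mol in electronic energy between the minima at the two ends of the path at B3LYP/def2-SVP//B3LYP-D3(BJ)/def2-SVP in the gas phase. The third entry is a reaction energy of 40.7 kcal/mol in electronic energy between the minima at the two ends of the path at ωB97M-V/def2-TZVP//B3LYP-D3(BJ)/def2-SVP in the gas phase.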